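Question: the carbamoyl group of `CO[C:3](N)([C-:5]=[NH2+:9])[C:7](N)=O` moves from one carbon to its neighbour to give `CO/C(N)=C(\N)C(N)=O`; describe the course of this shift along its path and state its barrier.

The bonds change in a ring of three atoms: C3, C5 and C7. With labels the reaction is `CO[C:3](N)([C-:5]=[NH2+:9])[C:7](N)=O>>CO/[C:3](N)=[C:5](/[C:7](N)=O)[NH2:9]`. In the reactant C3 is a carbon with four single bonds. It carries a methoxy group, an amino group, the carbonyl carbon C7 of the amide group, and C5. C5 has a formal negative charge and is drawn with a double bond to N9, which has a formal positive charge. In the product C7 sits on C5, N9 is a plain amino group, and the formal charges are gone.

Reading the two structures against each other gives the list of changes. C5-C7 forms. C7-C3 breaks. C5-N9 drops to a single bond. C5-C3 rises to a double bond. The amide group thus changes its place from one end of C5-C3 to the other, and C7 is the atom that travels.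

Three questions are open. How does C7 stand between its two partners at successive points of the path? Where on the path does the transition state lie? How high is the barrier?

Two conventions are needed for what comes next. For the bonds, by bond order is meant the Wiberg bond order in the IAO basis. For the energies, barriers are counted from the minimum at the reactant end of the path; unless something else is named they are given in electronic energy, in the gas phase, at B3LYP-D3(BJ)/def2-SVP.

The thing to look at on the climb is the position of C7 relative to C3 and C5, given by two distances and two bond orders. The calculation gives that at 25% of the stretch of the path in which the bonds change the electronic energy at B3LYP-D3(BJ)/def2-SVP in the gas phase is 20.2 kcal/mol above the minimum at the reactant end of the path, with C5-C7 at 2.07 Å (bond order 0.26), C7-C3 at 1.84 Å (0.54).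

Where is the top of the path? According to the calculation, the transition state comes at 31% of the stretch of the path in which the bonds change. In the same measure, judged by how far the bond changes have come, the transition state is central.

Beyond the top the same two distances are the ones to read again, now with the energy beside them. The calculation finds that at 50% of the stretch of the path in which the bonds change the electronic energy at B3LYP-D3(BJ)/def2-SVP in the gas phase is 11.7 kcal/mol above the minimum at the reactant end of the path, with C5-C7 at 1.73 Å (bond order 0.76), C7-C3 at 2.09 Å (0.16).

Do the bond changes come in separate phases? The calculation gives that along the path the bonds change in one stage. For each of the two bonds at C7 a midpoint of its change can be named: C7-C3 reaches half of its change at 30% of the stretch of the path in which the bonds change, and C5-C7 reaches half of its change at 39% of that stretch.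

The height remains. For this shift the calculation gives a barrier of 21.5 kcal/mol in electronic energy above the minimum at the reactant end of the path at B3LYP-D3(BJ)/def2-SVP in the gas phase. A single-point energy on the same geometries gives a barrier of 23.8 kcal/mol in electronic energy above the minimum at the reactant end of the path at ωB97M-V/def2-TZVP//B3LYP-D3(BJ)/def2-SVP in the gas phase.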